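What can be read off the drawing before any energy is asked for? The diene `[CH2:5]=[CH:2][C:7](=[CH2:4])Br` carries a bromine on the inner carbon C7, while its ends C4 and C5 are plain methylene groups. The second molecule `C[C:8]1=[CH:3]CCC1=O` is a five-membered ring holding a ketone. C8 bears a methyl group and sits next to the carbonyl carbon, and C3 bears one hydrogen. Two bonds form, C5-C8 and C4-C3. C2-C7 rises to a double bond, and C2-C5, C4-C7 and C8-C3 drop to single bonds. The whole change is `Br[C:7]([CH:2]=[CH2:5])=[CH2:4].C[C:8]1=[CH:3]CCC1=O>>C[C@:8]12C(=O)CC[C@H:3]1[CH2:4][C:7](Br)=[CH:2][CH2:5]2`, and the reacting atoms form a ring of six atoms at an endo saddle point.

How high would the climb be, judged from the structures alone? The forecaster reasoned that the methyl group on C8 would resist the making of a quaternary centre. It thought that an alkene locked in a ring would be less polarised and less flexible. The bromine was expected to take a little reactivity from the diene, and the diene should pay a small price for reaching its cisoid form. For the reaction energy the forecaster expected the usual gain from turning two pi bonds into two sigma bonds. It reasoned that the quaternary carbon in a fused bicycle and the lost conjugation of the enone would temper this gain.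

Which convention has to be fixed before a number means anything? Here it is: what follows is electronic energy at ωB97M-V/def2-TZVP on geometries from B3LYP-D3(BJ)/def2-SVP in the gas phase wherever nothing else is named, with each barrier counted from the separated molecules. For the saddle point the calculation gives a barrier of 20.9 kcal/mol in electronic energy above the separated molecules at ωB97M-V/def2-TZVP//B3LYP-D3(BJ)/def2-SVP in the gas phase. On the height of the climb, the blind forecast of 24.0 kcal/mol for the barrier in electronic energy above the separated molecules at ωB97M-V/def2-TZVP//B3LYP-D3(BJ)/def2-SVP in the gas phase lies 3.1 kcal/mol over the calculated value. The product side comes out with a reaction energy of -41.4 kcal/mol in electronic energy between the separate, relaxed molecules of the two sides at ωB97M-V/def2-TZVP//B3LYP-D3(BJ)/def2-SVP in the gas phase. The blind forecast of -31.0 kcal/mol for the reaction energy in electronic energy between the separate, relaxed molecules of the two sides at ωB97M-V/def2-TZVP//B3LYP-D3(BJ)/def2-SVP in the gas phase lies 10.4 kcal/mol over the calculated value.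

What becomes of the same saddle point in another kind of energy? With zero-point energy it shows a barrier of 22.8 kcal/mol in electronic energy with zero-point energy above the separated molecules at ωB97M-V/def2-TZVP//B3LYP-D3(BJ)/def2-SVP in the gas phase. In enthalpy one finds a barrier of 21.9 kcal/mol in enthalpy above the separated molecules at ωB97M-V/def2-TZVP//B3LYP-D3(BJ)/def2-SVP in the gas phase. The harmonic free energy brings a barrier of 36.8 kcal/mol in free energy (harmonic, 1 atm) above the separated molecules at ωB97M-V/def2-TZVP//B3LYP-D3(BJ)/def2-SVP in the gas phase. With the low modes treated after Grimme the result is a barrier of 37.2 kcal/mol in free energy (low modes after Grimme, 1 atm) above the separated molecules at ωB97M-V/def2-TZVP//B3LYP-D3(BJ)/def2-SVP in the gas phase. The standard state of a free energy for dissolved species is a fixed reference concentration of each species in place of a fixed reference pressure. At that concentration the computed value is a barrier of 35.3 kcal/mol in free energy (low modes after Grimme, 1 M) above the separated molecules at ωB97M-V/def2-TZVP//B3LYP-D3(BJ)/def2-SVP in the gas phase.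

From where is the count started? The two partners can form a complex, and from it the optimised structures yield a barrier of 25.6 kcal/mol in electronic energy above the complex of the two partners at ωB97M-V/def2-TZVP//B3LYP-D3(BJ)/def2-SVP in the gas phase. In free energy the same zero has a barrier of 28.7 kcal/mol in free energy (low modes after Grimme, 1 atm) above the complex of the two partners at ωB97M-V/def2-TZVP//B3LYP-D3(BJ)/def2-SVP in the gas phase. At the level of the geometries, counted from the complex of the two partners the barrier in electronic energy at B3LYP-D3(BJ)/def2-SVP in the gas phase is 6.6 kcal/mol higher than counted from the separated molecules. The depth of the complex is no sharp number here: in a double-zeta basis close partners borrow each other's basis functions, and that lowers both the complex and the transition state by a few kcal/mol against the separated molecules.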